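Start with the groups around the reacting atoms in `Fc1ccccc1[C:9](=[O:5])[CH2:2][B:8]1OCCCO1>>Fc1ccccc1[C:9]([O:5][B:8]1OCCCO1)=[CH2:2]`. The ketone carbon C9 carries a benzene ring, and that ring has a fluorine on the carbon next to the point of attachment. C9 is double-bonded to O5 and single-bonded to C2. C2 is a methylene carbon with two hydrogens, and it links C9 to boron. The boron, B8, stands in a six-membered ring of its own, made up of B8, two ring oxygens and a chain of three methylene carbons joining those oxygens. As drawn, B8 has three neighbours, namely C2 and the two ring oxygens, while O5 has one neighbour, C9. No atom carries a formal charge. The step drawn here, read from left to right, is a 1,3-shift of boron from carbon to oxygen in an alpha-boryl ketone. At boron, one bond breaks and one forms: B8-C2 breaks and B8-O5 forms. Along the chain of O5, C9 and C2, the bond C9-O5 drops to a single bond and C2-C9 rises to a double bond. In the product, C2 is a terminal methylene carbon on a new double bond to C9, O5 bridges C9 and B8, and B8 bears three oxygens and no carbon. Both barriers count from the reactant at its lowest located minimum, at B3LYP-D3(BJ)/def2-SVP in the gas phase, with geometries and harmonic frequencies of that level; in this class one molecule passes through the saddle point. To the electronic barrier is added the change in zero-point energy, the energy that a molecule's vibrations keep even at absolute zero. This step's barrier: 29.6 kcal/mol in electronic energy, 28.1 kcal/mol with zero-point energy; the correction is -1.5 kcal/mol. 88 of this class's steps give a median correction of -1.4 kcal/mol; their middle four fifths span -2.0 kcal/mol to -0.1 kcal/mol; the step told here lies inside that range. Taking 1.4 kcal/mol off the electronic barrier of each of these steps gave the one with zero-point energy to within 1.3 kcal/mol in at least four cases in five: the margin to keep. For this step the median correction gives 28.2 kcal/mol, the computed barrier 28.1 kcal/mol: a gap of 0.1 kcal/mol, inside the margin.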